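One step is under discussion: `CC/[N:1]=[C:6](\C)[O:4][C:7](=O)C1CC1>>CC[N:1]([C:6](C)=[O:4])[C:7](=O)C1CC1`. The forecaster thought of it as a cyclopropanecarbonyl group passing from oxygen to nitrogen within one molecule. As drawn, from left to right, this step is a Mumm rearrangement.

The drawn structures set the terms. In the reactant, N1 carries the ethyl group and is doubly bonded to C6; C6 bears a methyl group and O4, and O4 is singly bonded to C7, the carbonyl carbon attached to the cyclopropane ring. In the product, N1 carries the ethyl group, C6 and C7, and C6 is doubly bonded to O4. N1-C7 forms and O4-C7 breaks. C6-O4 rises to a double bond, and C6-N1 drops to a single bond.

The forecaster reasoned that N1, C6, O4 and C7 formed a connected chain. The forecaster pictured C7 held at once by the departing O4 and the attacking N1. The forecaster assumed that the electrons circulated around that closed array. The forecaster judged the imine nitrogen a reasonable nucleophile and the ester carbonyl carbon a moderately electrophilic acceptor. The forecaster argued that the barrier would be set mainly by the closed array of atoms and the loss of conjugation in the reactant. The forecaster concluded that the shift would be slow but accessible. The forecaster judged the product clearly more stable than the reactant, and it reasoned that the transition state should not be late. The forecaster guessed a central transition state. The forecaster expected the forming N1-C7 bond to be longer than the breaking O4-C7 bond at the saddle point.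

Geometry comes next, one bond at a time. For the bond that is to break, the optimised reactant has an O4-C7 distance of 1.39 Å at the reactant end of the path. The saddle structure then shows an O4-C7 distance of 1.72 Å at the transition state. The forecast of 1.75 Å for O4-C7 proved 0.03 Å too long, which counts as a hit. For the new bond, the product has an N1-C7 distance of 1.42 Å at the product end of the path. Back at the saddle point, the same pair of atoms shows an N1-C7 distance of 1.88 Å at the transition state. The forecast of 1.95 Å for N1-C7 proved 0.07 Å too long, which counts as a hit.

Bond orders and charges add a second view of the saddle point. By bond order is meant the Wiberg bond order in the IAO basis, by charge the IAO charge, at B3LYP-D3(BJ)/def2-SVP. Around C7 the calculation finds a bond order of 0.44 for N1-C7 at the transition state and a bond order of 0.51 for O4-C7. Around C6 the optimised structure carries a bond order of 1.27 for C6-O4 and a bond order of 1.57 for C6-N1. Set against the two ends of the path, N1-C7 has made 40% of its change in bond order, and O4-C7 has made 47% of its change in bond order. The two forming and breaking bonds have made 44% of their change in bond order on average. As for where the saddle point stands on the path, the blind forecast that the transition state would be central holds: the saddle point is central.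

The charges can be read atom by atom. On the nitrogen, the calculation sets a charge of -0.33 e on N1 at the reactant end of the path beside a charge of -0.27 e on N1 at the transition state. On the oxygen, the pair is a charge of -0.34 e on O4 at the reactant end of the path and a charge of -0.43 e on O4 at the transition state. On the acyl carbon, the corresponding values are a charge of 0.53 e on C7 at the reactant end of the path and a charge of 0.50 e on C7 at the transition state.

Energies remain. For these, here the level is ωB97M-V/def2-TZVP//B3LYP-D3(BJ)/def2-SVP in the gas phase, energies are told in free energy (harmonic, 1 atm) and a barrier is measured from the reactant at its lowest located minimum, save where something else is named. The balance of the whole step is a -14.4 kcal/mol reaction energy between the reactant and the product, each at its lowest located minimum, in free energy (harmonic, 1 atm) at ωB97M-V/def2-TZVP//B3LYP-D3(BJ)/def2-SVP in the gas phase. Four continuum treatments test the effect of a surrounding medium on the climb. At B3LYP-D3(BJ)/def2-SVP, in electronic energy, a conductor-like polarizable continuum model of acetonitrile in place of the gas phase lowers the barrier, counted from the reactant at its lowest located minimum, by 1.5 kcal/mol. Alongside that, at B3LYP-D3(BJ)/def2-SVP, in electronic energy, the SMD (solvation model based on density) continuum model of acetonitrile in place of the gas phase lowers the barrier, counted from the reactant at its lowest located minimum, by 1.8 kcal/mol. The other solvent comes next: at B3LYP-D3(BJ)/def2-SVP, in electronic energy, a conductor-like polarizable continuum model of toluene in place of the gas phase moves the barrier, counted from the reactant at its lowest located minimum, by 0.7 kcal/mol: the two values count as about the same. Its second model completes the set: at B3LYP-D3(BJ)/def2-SVP, in electronic energy, the SMD (solvation model based on density) continuum model of toluene in place of the gas phase lowers the barrier, counted from the reactant at its lowest located minimum, by 1.6 kcal/mol. The barrier itself, across the methods, closes the account. The barrier in free energy (harmonic, 1 atm) above the reactant at its lowest located minimum in the gas phase, always with the saddle point and the minima on both sides as optimised at B3LYP-D3(BJ)/def2-SVP, comes to 18.5 kcal/mol at B3LYP-D3(BJ)/def2-SVP, 23.0 kcal/mol at M06-2X/6-31G(d), 17.5 kcal/mol at PBE0-D3(BJ)/def2-TZVP, 19.6 kcal/mol at ωB97X-D/def2-TZVP and 19.9 kcal/mol at ωB97M-V/def2-TZVP. The blind forecast of 29.0 kcal/mol for the barrier in free energy (harmonic, 1 atm) above the reactant at its lowest located minimum at ωB97M-V/def2-TZVP//B3LYP-D3(BJ)/def2-SVP in the gas phase proved 9.1 kcal/mol too high.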